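In `CC(=O)[N-:9]/[N+:4](C)=[N:1]/C.CC(C)[C:3]#[CH:5]>>CC(=O)[N:9]1[N:4](C)[N:1](C)[CH:5]=[C:3]1C(C)C`, N9 carries an acetyl group and a formal negative charge, N4 carries a methyl group and a formal positive charge, and N1 carries a methyl group and a double bond to N4. On the other partner, C3 bears an isopropyl group and C5 bears a hydrogen, with a triple bond between them.

Which bonds must change? The new bonds N1-C5 and N9-C3 close a ring of five atoms, N1-N4 drops to a single bond, and C5-C3 goes from a triple to a double bond. The step drawn here, read from left to right, is a 1,3-dipolar cycloaddition of an azimine to an alkyne.

How high is the barrier, judging from the structures alone? The forecaster reasoned that the azimine was a high-energy dipole needing modest distortion, and it judged that this should keep the barrier down. The forecaster thought that the isopropyl group offered the alkyne only an ordinary frontier-orbital interaction, and it argued that the acetyl group dampened the nucleophilic end at N9. Pairing N9 with C3 was expected to add to the barrier.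

How much energy should the step release? The forecaster reasoned that trading pi bonds for two new single bonds should make the step strongly exothermic. It argued that the charge-separated azimine should push this further, and it thought that lone-pair repulsion among the three adjacent ring nitrogens should pull back somewhat.

Now for the numbers. What follows is electronic energy at ωB97M-V/def2-TZVP on geometries from B3LYP-D3(BJ)/def2-SVP in the gas phase wherever nothing else is named, with each barrier counted from the separated molecules. The calculation finds a barrier in electronic energy above the separated molecules at ωB97M-V/def2-TZVP//B3LYP-D3(BJ)/def2-SVP in the gas phase that comes to 10.4 kcal/mol. The blind forecast of 22.0 kcal/mol for the barrier in electronic energy above the separated molecules at ωB97M-V/def2-TZVP//B3LYP-D3(BJ)/def2-SVP in the gas phase came out 11.6 kcal/mol too high.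

What happens to that barrier as the kind of energy changes? Zero-point energy brings a barrier in electronic energy with zero-point energy above the separated molecules at ωB97M-V/def2-TZVP//B3LYP-D3(BJ)/def2-SVP in the gas phase that comes to 11.6 kcal/mol. The enthalpy of activation is the heat content of the saddle point minus that of the separated molecules. For this quantity the step has a barrier in enthalpy above the separated molecules at ωB97M-V/def2-TZVP//B3LYP-D3(BJ)/def2-SVP in the gas phase that comes to 11.0 kcal/mol. Harmonic free energy gives a barrier in free energy (harmonic, 1 atm) above the separated molecules at ωB97M-V/def2-TZVP//B3LYP-D3(BJ)/def2-SVP in the gas phase that comes to 25.2 kcal/mol. Treating the low modes differently leads to a barrier in free energy (low modes after Grimme, 1 atm) above the separated molecules at ωB97M-V/def2-TZVP//B3LYP-D3(BJ)/def2-SVP in the gas phase that comes to 25.5 kcal/mol. A change of standard state yields a barrier in free energy (harmonic, 1 M) above the separated molecules at ωB97M-V/def2-TZVP//B3LYP-D3(BJ)/def2-SVP in the gas phase that comes to 23.3 kcal/mol. With both changes in place the step shows a barrier in free energy (low modes after Grimme, 1 M) above the separated molecules at ωB97M-V/def2-TZVP//B3LYP-D3(BJ)/def2-SVP in the gas phase that comes to 23.6 kcal/mol.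

What do other levels give on the same geometries? The barrier in electronic energy above the separated molecules in the gas phase, always with the saddle point and the minima on both sides as optimised at B3LYP-D3(BJ)/def2-SVP, comes to 3.9 kcal/mol at B3LYP-D3(BJ)/def2-SVP, 9.5 kcal/mol at M06-2X/6-311+G(d,p), 6.4 kcal/mol at M06-2X/6-31G(d) and 10.4 kcal/mol at ωB97M-V/def2-TZVP. Each of the other levels can also be set against the level of the geometry. Going from B3LYP-D3(BJ)/def2-SVP to M06-2X/6-31G(d)//B3LYP-D3(BJ)/def2-SVP, in electronic energy in the gas phase, raises the barrier, counted from the separated molecules, by 2.5 kcal/mol. Going from B3LYP-D3(BJ)/def2-SVP to M06-2X/6-311+G(d,p)//B3LYP-D3(BJ)/def2-SVP, in electronic energy in the gas phase, raises the barrier, counted from the separated molecules, by 5.7 kcal/mol.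

The continuum media come last. Going from the gas phase to a conductor-like polarizable continuum model of toluene at B3LYP-D3(BJ)/def2-SVP, in electronic energy, raises the barrier, counted from the separated molecules, by 2.4 kcal/mol. Going from the gas phase to the SMD (solvation model based on density) continuum model of toluene at B3LYP-D3(BJ)/def2-SVP, in electronic energy, moves the barrier, counted from the separated molecules, by 1.0 kcal/mol, which counts as about the same. Going from the gas phase to a conductor-like polarizable continuum model of acetonitrile at B3LYP-D3(BJ)/def2-SVP, in electronic energy, raises the barrier, counted from the separated molecules, by 4.0 kcal/mol. Going from the gas phase to the SMD (solvation model based on density) continuum model of acetonitrile at B3LYP-D3(BJ)/def2-SVP, in electronic energy, raises the barrier, counted from the separated molecules, by 3.3 kcal/mol.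

Where does the step lead? The path ends with a reaction energy of -52.7 kcal/mol in electronic energy between the minima at the two ends of the path at ωB97M-V/def2-TZVP//B3LYP-D3(BJ)/def2-SVP in the gas phase. It also carries a reaction energy of -52.2 kcal/mol in electronic energy between the minima at the two ends of the path at B3LYP-D3(BJ)/def2-SVP in the gas phase. The step delivers a reaction energy of -65.9 kcal/mol in electronic energy between the separate, relaxed molecules of the two sides at ωB97M-V/def2-TZVP//B3LYP-D3(BJ)/def2-SVP in the gas phase. The blind forecast of -48.0 kcal/mol for the reaction energy in electronic energy between the separate, relaxed molecules of the two sides at ωB97M-V/def2-TZVP//B3LYP-D3(BJ)/def2-SVP in the gas phase came out 17.9 kcal/mol too high.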